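Start with what the drawing hands you, the groups on and next to the reacting atoms: `CC(C)O[C:8]1=[C:1](Cl)[C@H:3]2CC[C@@H:2]1[C:4]2=[O:6]>>CC(C)O[C:8]1=[CH:2]CC[CH:3]=[C:1]1Cl.[C-:4]#[O+:6]`. What sits on C8? An isopropoxy group, bound through its oxygen, and C8 is joined by a double bond to C1, which carries a chlorine atom. So those two groups stand on the two ends of the one carbon-carbon double bond of the reactant. Next to that double bond you find C2 and C3: C2 is bonded to C8, C3 is bonded to C1, and each of the two carries one hydrogen. What links C2 and C3? Two bridges do: a chain of two methylene groups and the carbonyl carbon C4, which is double bonded to O6. The reactant is therefore a bicyclic ketone, a six-membered carbon ring with a carbonyl group spanning two of its atoms. The step drawn here, read from left to right, is a cheletropic loss of carbon monoxide from a cyclic ketone to a diene.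

Now follow the atoms from left to right. Which bonds must go? Two bonds break, C3-C4 and C2-C4, and both of them end at the carbonyl carbon. C4 and O6 leave as the second product, carbon monoxide, and C4-O6 is drawn double on the left and triple on the right. What happens in the ring that stays behind? C3-C1 rises to a double bond, C8-C2 rises to a double bond, and C1-C8 drops to a single bond. The one double bond of the reactant has given way to two, and these are joined through C1-C8.

Where do the groups end up? The isopropoxy group stays on C8 and the chlorine atom stays on C1, so the two substituents remain on neighbouring ring atoms. C2 and C3 each keep their hydrogen, and the two methylene groups still connect them, now as the saturated part of the six-membered ring. Look once more at the two bonds that break. C3-C4 starts at the atom next to the chlorine-bearing C1, and C2-C4 starts at the atom next to the isopropoxy-bearing C8. How far have these two bonds come at the saddle point, and where does that place this step among its like?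

How far a bond has come means the share that it has made of its change in Wiberg bond order between the path's two ends; energies are electronic, at B3LYP-D3(BJ)/def2-SVP, in the gas phase, counted from the minimum at the reactant end of the path. The step has a barrier of 34.0 kcal/mol and a reaction energy of +5.7 kcal/mol. The saddle point in numbers: C3-C4 2.08 Å (bond order 0.41) and C2-C4 2.06 Å (bond order 0.42). The 333 steps of its class, computed alike, have a median of 58% for how far the two breaking bonds have come at the saddle point, and eight of ten lie between 56% and 60%; here it is 55% on the mean: this step lies at the lower edge of that span, within a point of its end. Of these steps the half with a reaction energy of +28.4 kcal/mol or under has its saddle points at a median of 57%, the other half at 58%: within a point of each other: in this class the two halves do not part; this step is of the less uphill half. Its class beside two others computed alike, in the order of their median reaction energies; each gives that median and the median of how far the bonds have come at the saddle points: 123 steps of the kind a 1,3-dipolar cycloaddition of an azomethine ylide to an alkyne: -67.2 kcal/mol, 21%; 54 steps of the kind a ring closure of an alpha-diazoimine to a 1,2,3-triazole: -22.4 kcal/mol, 20%; this step's own class, 333 steps: +28.4 kcal/mol, 58%. In this step's class the bonds have come within 2 points of the class's median in eight of ten or more of the steps: so much to allow for on a next step of the class.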